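Notes to self. When this dipole meets this alkene, does it matter which carbon bonds to which, or endo against exo?

The dipole is `[CH2-]/[N+](C)=C/C(C)=O` and the alkene is `C=C(C)OC`. With labels, the dipole is `CC(=O)/[CH:8]=[N+:3](\C)[CH2-:4]`: C8 carries the acetyl group and is joined to N3, N3 carries a methyl and the formal positive charge, and C4 is a methylene end with the formal negative charge. With labels, the alkene is `CO[C:7](C)=[CH2:1]`: C7 carries the methoxy group and a methyl, and C1 is the methylene end. That leaves C8 and C7 as the substituted carbons, C4 and C1 as the methylene ends.

Two bonds form in every path, and the fork is which two. With the substituted carbons apart the reaction is `CC(=O)/[CH:8]=[N+:3](\C)[CH2-:4].CO[C:7](C)=[CH2:1]>>CO[C@:7]1(C)[CH2:4][N:3](C)[C@@H:8](C(C)=O)[CH2:1]1`, and C8-C1 and C4-C7 form. With the substituted carbons bonded it is `CC(=O)/[CH:8]=[N+:3](\C)[CH2-:4].CO[C:7](C)=[CH2:1]>>CO[C@:7]1(C)[C@@H:8](C(C)=O)[N:3](C)[CH2:4][CH2:1]1`, and C8-C7 and C4-C1 form. In all four paths C1-C7 and N3-C8 drop to single bonds. Each product is a five-membered ring holding one nitrogen.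

Each pairing comes in an endo and an exo form. Endo means the reference group, here the methyl on the alkene, points to the side of the dipole's middle atom; exo means it points away. The endo substituted carbons apart path leads to `CO[C@@:7]1(C)[CH2:1][C@H:8](C(C)=O)[N:3](C)[CH2:4]1`, the exo substituted carbons apart path to `CO[C@@:7]1(C)[CH2:1][C@@H:8](C(C)=O)[N:3](C)[CH2:4]1`, the endo substituted carbons bonded path to `CO[C@@:7]1(C)[CH2:1][CH2:4][N:3](C)[C@@H:8]1C(C)=O`, and the exo substituted carbons bonded path to `CO[C@:7]1(C)[CH2:1][CH2:4][N:3](C)[C@@H:8]1C(C)=O`. All four transition states are s-cis: the carbonyl group on C8 has its oxygen on the same side of its bond to C8 as the double bond to N3.

Still open: how far have the new bonds come at each transition state, what barrier does each path have, and what tells the transition states apart?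

For bookkeeping, the bond orders are of Wiberg's kind, in the IAO basis and the charges are IAO charges, at B3LYP-D3(BJ)/def2-SVP. Starting with the substituted carbons apart, on average the two forming bonds stand at 35% of their change in bond order at the transition state of the endo substituted carbons apart path, and on average the two forming bonds stand at 35% of their change in bond order at the transition state of the exo substituted carbons apart path. Now the substituted carbons bonded: on average the two forming bonds stand at 31% of their change in bond order at the transition state of the endo substituted carbons bonded path, and on average the two forming bonds stand at 31% of their change in bond order at the transition state of the exo substituted carbons bonded path. In the calculation, the transition state is early in all four paths.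

Now the heights. Unless something else is named, an energy here is an electronic energy at ωB97M-V/def2-TZVP on geometries from B3LYP-D3(BJ)/def2-SVP in the gas phase and a barrier is counted from the separated molecules. Side by side, in rising order of the barrier in electronic energy above the separated molecules at ωB97M-V/def2-TZVP//B3LYP-D3(BJ)/def2-SVP in the gas phase: the endo substituted carbons bonded path, 9.6 kcal/mol, and the exo substituted carbons bonded path, 10.6 kcal/mol, about the same; the endo substituted carbons apart path, 12.0 kcal/mol, and the exo substituted carbons apart path, 12.3 kcal/mol, about the same. Looking at the two bonded paths directly, the barrier in electronic energy above the separated molecules at ωB97M-V/def2-TZVP//B3LYP-D3(BJ)/def2-SVP in the gas phase of the exo substituted carbons bonded path and that of the endo substituted carbons bonded path lie 0.9 kcal/mol apart, which counts as about the same. The endo substituted carbons bonded path and the exo substituted carbons bonded path lie too close to name a winner. For the endo substituted carbons apart path, the barrier in electronic energy above the separated molecules at ωB97M-V/def2-TZVP//B3LYP-D3(BJ)/def2-SVP in the gas phase of the endo substituted carbons apart path lies 2.4 kcal/mol above that of the endo substituted carbons bonded path. The other apart path comes next: the barrier in electronic energy above the separated molecules at ωB97M-V/def2-TZVP//B3LYP-D3(BJ)/def2-SVP in the gas phase of the exo substituted carbons apart path lies 2.7 kcal/mol above that of the endo substituted carbons bonded path.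

And the products? Here, in rising order of the reaction energy in electronic energy between the separate, relaxed molecules of the two sides at ωB97M-V/def2-TZVP//B3LYP-D3(BJ)/def2-SVP in the gas phase: the exo substituted carbons apart path, -55.6 kcal/mol; the exo substituted carbons bonded path, -54.2 kcal/mol, and the endo substituted carbons bonded path, -54.1 kcal/mol, and the endo substituted carbons apart path, -53.9 kcal/mol, about the same.

How evenly do the two forming bonds move at the transition state? The computed answer runs in rising order of the synchronicity at the transition state: the exo substituted carbons bonded path, 0.66; the endo substituted carbons bonded path, 0.75; the exo substituted carbons apart path, 0.84, and the endo substituted carbons apart path, 0.87, about the same. As for the two new bonds, at the transition state of the exo substituted carbons bonded path, C8-C7 is less advanced than C4-C1.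

Now the charges on the substituted carbon of the dipole. On the bonded side the calculation has C8 with a charge of -0.20 e at the transition state of the endo substituted carbons bonded path and C8 with a charge of -0.22 e at the transition state of the exo substituted carbons bonded path. On the apart side it has C8 with a charge of -0.15 e at the transition state of the endo substituted carbons apart path and C8 with a charge of -0.16 e at the transition state of the exo substituted carbons apart path.

Does the charge on C8 at the transition state go along with the barrier in these pairs?

Among the four paths, in every pair that differs in both, the lower barrier in electronic energy above the separated molecules at ωB97M-V/def2-TZVP//B3LYP-D3(BJ)/def2-SVP in the gas phase goes with the more negative charge on C8 at the transition state.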